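`C/[N+:7]([CH2-:2])=[CH:5]\C#N.C[C:9](C=O)=[CH2:6]>>C[N:7]1[CH2:2][CH2:6][C@@:9](C)(C=O)[C@@H:5]1C#N`

`C/[N+:7]([CH2-:2])=[CH:5]\C#N.CC(=O)[C:9](C)=[CH2:6]>>CC(=O)[C@@:9]1(C)[C@H:5](C#N)[N:7](C)[CH2:2][CH2:6]1`

The two reactions shown share their class: either one, taken from left to right as drawn, is a 1,3-dipolar cycloaddition of an azomethine ylide to an alkene.

In the formyl member and the acetyl member alike, the azomethine ylide stands on the left-hand side: C2 is a methylene carbon with the formal negative charge, joined to N7, which carries a methyl group and the formal positive charge, and N7 is double-bonded to C5, which bears the cyano group. The partner on that side is an alkene with a methylene end, C6, double-bonded to C9, and C9 bears a methyl group. The right-hand side of each reaction is one neutral molecule with a five-membered ring of N7, C2, C6, C9 and C5. Two bonds are new there: C5-C9 and C2-C6. C9-C6 drops to a single bond, the carbon-nitrogen double bond of the ylide is gone with a single bond in its place, and the formal charges are gone. The one group that is changed is a formyl group in the formyl member and an acetyl group in the acetyl member. On each side of both reactions it is attached directly to C9, an atom whose bonds change, and no bond within the group forms or breaks.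

Gas phase and electronic energy are common to the four reaction energies; either member's reaction energy is a difference between the separate, relaxed molecules of the two sides: right-hand side less left-hand side; a difference of 1.0 kcal/mol or less is too close to call; above that, the lower reaction energy is the more negative or less positive one; reactants and products keep the structures optimised at B3LYP-D3(BJ)/def2-SVP, at whichever level their energy is computed.

Taken at B3LYP-D3(BJ)/def2-SVP, the reaction energy is -52.1 kcal/mol in the formyl member's case and -54.2 kcal/mol in the acetyl member's; the two differ by 2.1 kcal/mol, with the acetyl member the lower.

The reaction energies at B3LYP-D3(BJ)/def2-TZVP are -45.1 kcal/mol (the formyl member) and -47.5 kcal/mol (the acetyl member): the acetyl member is lower in reaction energy by 2.4 kcal/mol.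

The difference, the acetyl member's reaction energy less the formyl member's, is itself a reaction energy: that of a formal exchange, the acetyl member's reaction run forwards and the formyl member's run backwards.

The formyl member's reaction energy shifts by +7.0 kcal/mol between B3LYP-D3(BJ)/def2-SVP and B3LYP-D3(BJ)/def2-TZVP; the acetyl member's shifts by +6.7 kcal/mol; the difference was -2.1 kcal/mol and becomes -2.4 kcal/mol: a change of 0.3 kcal/mol.

For this class the count runs over 381 pairs, which draw on 354 reactions: this change of level shifts a reaction energy by 6.7 kcal/mol and the difference within a pair by 0.5 kcal/mol, median sizes; in eight pairs out of ten the difference changes by at most 1.1 kcal/mol; for the 298 pairs that can be ranked at B3LYP-D3(BJ)/def2-SVP, the ranking at B3LYP-D3(BJ)/def2-TZVP is the same in 260, reversed in none and too close to call in 38; this pair is part of that count.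

Given a further pair from this class, estimate the difference at B3LYP-D3(BJ)/def2-TZVP by the one at B3LYP-D3(BJ)/def2-SVP; eight times out of ten the two lie within 1.1 kcal/mol; of the 298 ranked pairs the ranking survives in 260; for a single reaction energy the median shift is 6.7 kcal/mol, two times the difference's 0.5 kcal/mol or more; the accuracy of either level is not what these counts test.

For this pair the rule is off by 0.3 kcal/mol, a miss within the 1.1 kcal/mol that covers eight pairs in ten; the ranking is the same both times: the acetyl member lies lower at B3LYP-D3(BJ)/def2-SVP and at B3LYP-D3(BJ)/def2-TZVP.

How often such an estimate holds was counted on some computed cases of the class; for further cases it may hold less often.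

B3LYP-D3(BJ)/def2-TZVP puts the reaction energies too high: on the same geometries ωB97M-V/def2-TZVP gives -60.3 kcal/mol for the formyl member and -62.4 kcal/mol for the acetyl member.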